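`CC[n:1]1[n:8][c:6](-c2ccccc2F)[o:5][c:7]1=O`

The starting material is a five-membered ring. An ethyl group sits on N1, and a fluorophenyl ring sits on C6. C7 carries the carbonyl oxygen and stands between N1 and the ring oxygen O5, while N8 links N1 to C6. The reaction as drawn is `CC[n:1]1[n:8][c:6](-c2ccccc2F)[o:5][c:7]1=O>>CC[N-:1][N+:8]#[C:6]c1ccccc1F.O=[C:7]=[O:5]`. The step drawn here, read from left to right, is a loss of carbon dioxide from a 1,3,4-oxadiazol-2(3H)-one to a nitrile imine. Two bonds break, C6-O5 and N1-C7. C7 leaves with O5 as carbon dioxide, C7-O5 rises to a double bond, and C6-N8 rises to a triple bond. N1 keeps its ethyl group and ends with a formal negative charge, and N8 ends with a formal positive charge.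

From these structures one would expect both ring bonds to be paid for before the release of carbon dioxide gives anything back. The forecaster reasoned that the ring and its carbonyl would be hard to give up. The ethyl group and the fluorophenyl ring should ease the two charged ends somewhat. For the overall balance, the forecaster reasoned that the lost ring stabilization and a charge-separated nitrile imine would outweigh the new carbon-oxygen double bond. The products should therefore lie above the ring.

The first thing to settle is the height of the climb. Here the level is ωB97M-V/def2-TZVP//B3LYP-D3(BJ)/def2-SVP in the gas phase, energies are told in electronic energy and a barrier is measured from the minimum at the reactant end of the path, save where something else is named. Breaking up the ring costs a 59.4 kcal/mol barrier at ωB97M-V/def2-TZVP//B3LYP-D3(BJ)/def2-SVP in the gas phase, in electronic energy, above the minimum at the reactant end of the path. On the height of this climb, the blind forecast of 38.0 kcal/mol for the barrier in electronic energy above the minimum at the reactant end of the path at ωB97M-V/def2-TZVP//B3LYP-D3(BJ)/def2-SVP in the gas phase came out 21.4 kcal/mol too low.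

The method is the next thing to vary. With the saddle point and the minima on both sides kept as optimised at B3LYP-D3(BJ)/def2-SVP, the barrier in electronic energy above the minimum at the reactant end of the path in the gas phase comes to 53.1 kcal/mol at B3LYP-D3(BJ)/def2-SVP, 54.1 kcal/mol at B3LYP/6-31G(d), 57.7 kcal/mol at PBE0-D3(BJ)/def2-TZVP and 59.4 kcal/mol at ωB97M-V/def2-TZVP. One pair of those methods can be read as a difference: with B3LYP-D3(BJ)/def2-SVP as the reference, PBE0-D3(BJ)/def2-TZVP//B3LYP-D3(BJ)/def2-SVP gives a barrier, counted from the minimum at the reactant end of the path, that is 4.6 kcal/mol higher, in electronic energy in the gas phase.

The surrounding medium comes next, with two continuum treatments for each of two solvents. For the first solvent, the barrier, counted from the minimum at the reactant end of the path, falls by 2.8 kcal/mol on the way from the gas phase into a conductor-like polarizable continuum model of acetonitrile, at B3LYP-D3(BJ)/def2-SVP, in electronic energy; alongside it, the barrier, counted from the minimum at the reactant end of the path, falls by 1.9 kcal/mol on the way from the gas phase into the SMD (solvation model based on density) continuum model of acetonitrile, at B3LYP-D3(BJ)/def2-SVP, in electronic energy. For the second solvent, the barrier, counted from the minimum at the reactant end of the path, falls by 1.4 kcal/mol on the way from the gas phase into a conductor-like polarizable continuum model of toluene, at B3LYP-D3(BJ)/def2-SVP, in electronic energy; alongside it, the barrier, counted from the minimum at the reactant end of the path, moves by 1.0 kcal/mol on the way from the gas phase into the SMD (solvation model based on density) continuum model of toluene, at B3LYP-D3(BJ)/def2-SVP, in electronic energy: the two values count as about the same.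

That leaves where the step leads. The fragments end at a reaction energy of 47.2 kcal/mol at ωB97M-V/def2-TZVP//B3LYP-D3(BJ)/def2-SVP in the gas phase, in electronic energy, between the minima at the two ends of the path. The blind forecast of 18.0 kcal/mol for the reaction energy in electronic energy between the minima at the two ends of the path at ωB97M-V/def2-TZVP//B3LYP-D3(BJ)/def2-SVP in the gas phase came out 29.2 kcal/mol too low. The geometry method gives a reaction energy of 40.8 kcal/mol at B3LYP-D3(BJ)/def2-SVP in the gas phase, in electronic energy, between the minima at the two ends of the path.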